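`CC(=O)[N-:2]/[N+:5](C)=[N:8]/C.c1cc([C:7]#[CH:4])co1`

Start with the bonds to be made, N8-C7 and N2-C4, and ask what has to be given up for them in this reaction: `CC(=O)[N-:2]/[N+:5](C)=[N:8]/C.c1cc([C:7]#[CH:4])co1>>CC(=O)[N:2]1[N:5](C)[N:8](C)[C:7](c2ccoc2)=[CH:4]1`. As drawn, from left to right, this step is a 1,3-dipolar cycloaddition of an azimine to an alkyne.

What are you looking at on the left? One molecule is the open chain of three nitrogens, `C/[N:8]=[N+:5](\C)[N-:2]C(C)=O`, running N2, N5, N8. N2 carries an acetyl group and a formal negative charge. N5, in the middle, carries a methyl group and a formal positive charge, and it is double-bonded to N8, which carries the other methyl group. The partner, `[CH:4]#[C:7]c1ccoc1`, is a furan ring with an alkyne on it: C7 is the alkyne carbon bonded to the furan ring, and C4 is the end carbon, which carries a hydrogen.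

And on the right? You find one molecule, `CC(=O)[N:2]1[CH:4]=[C:7](c2ccoc2)[N:8](C)[N:5]1C`, with a ring of five atoms. Which bonds are new there? N8-C7 forms between the methyl-bearing end of the chain and the furan-bearing alkyne carbon, and N2-C4 forms between the acetyl-bearing end and the end carbon. What has become of the multiple bonds? N8-N5 drops to a single bond, and the C7-C4 triple bond is now a double bond. Is any link gone altogether? None is, as drawn. What about the formal charges? The drawing of the product has none on N2 or N5.

The class is one in which two molecules become one; the geometries, the harmonic frequencies and the energies all come from one level, B3LYP-D3(BJ)/def2-SVP in the gas phase; each reaction energy is the difference between the separate, relaxed molecules of the two sides: what the product side has, less what the reactant side has. For this step the calculation gives a reaction energy of -68.5 kcal/mol in electronic energy and of -64.3 kcal/mol with zero-point energy: its correction is +4.2 kcal/mol. Every vibration keeps some energy even at absolute zero, its zero-point energy; two molecules end as one, so free motion has turned into further vibrations, and the product side holds more zero-point energy. Over 22,029 computed steps of every class in which two molecules become one (up to 28 non-hydrogen atoms), the correction has a median of +4.5 kcal/mol, and four in five lie between +3.4 kcal/mol and +5.6 kcal/mol; for a step whose class is not counted, that gives: electronic reaction energy plus 4.5 kcal/mol, margin 1.1 kcal/mol. That count is mostly of cycloadditions, though, and a whole class of any kind can lie outside its margin. In this one class 413 steps are counted: median correction +4.1 kcal/mol, four fifths of them between +3.6 kcal/mol and +4.5 kcal/mol; the step told here stands inside that range. On a further step of the class the estimate of the reaction energy with zero-point energy is its electronic reaction energy plus 4.1 kcal/mol, give or take 0.5 kcal/mol, that range's farthest reach from its median; the margins told here describe the correction's spread, not the reaction energy's accuracy. For this step the coarser estimate is -64.0 kcal/mol, the computed value -64.3 kcal/mol: 0.3 kcal/mol away, inside the coarser rule's margin of 1.1 kcal/mol. The class's rule yields -68.5 kcal/mol plus 4.1 kcal/mol, that is -64.4 kcal/mol, and leaves 0.1 kcal/mol to the computed -64.3 kcal/mol: inside the class's margin of 0.5 kcal/mol; on this step the class's rule is the closer of the two.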